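How far can the median barrier of a class stand in for the barrier of one of its members? The test case is a ring fragmentation, `O[N:2]1[CH:9]=N[CH2:7][CH:8]1O>>O/[N:2]=[CH:8]\O.N1=[CH:9][CH2:7]1`. The reactant `O[N:2]1[CH:9]=N[CH2:7][CH:8]1O` is a five-membered ring in which N2 carries a hydroxyl group and is bonded to both C9 and C8. C8 carries a second hydroxyl group and is bonded to the methylene carbon C7. The unlabelled ring nitrogen lies between C7 and C9 and is doubly bonded to C9. The products are `O/[N:2]=[CH:8]\O`, which keeps N2 and C8 with their two hydroxyl groups, and the three-membered ring `N1=[CH:9][CH2:7]1`, which keeps C9, C7 and the unlabelled nitrogen. Reading one drawing against the other, C8-C7 breaks, N2-C9 breaks, and C7-C9 forms as the bond that closes the small ring. C8-N2, drawn single in the reactant, rises to a double bond in the product. The reacting atoms N2, C9, C7 and C8 form a ring of four atoms at the transition state.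

How high does such an exchange of bonds lie? On the convention of the energies, barriers are counted from the minimum at the reactant end of the path; unless something else is named they are given in electronic energy, in the gas phase, at ωB97M-V/def2-TZVP//B3LYP-D3(BJ)/def2-SVP. For this reaction the calculation finds a barrier of 95.3 kcal/mol in electronic energy above the minimum at the reactant end of the path at ωB97M-V/def2-TZVP//B3LYP-D3(BJ)/def2-SVP in the gas phase. Between the ends of the path lies a reaction energy of 40.3 kcal/mol in electronic energy between the minima at the two ends of the path at ωB97M-V/def2-TZVP//B3LYP-D3(BJ)/def2-SVP in the gas phase.

What could have been said of this barrier from related reactions alone? The class is defined by the bonds that form, break and change their bond order (C7-C9 forms, C8-C7 and N2-C9 break, and C8-N2 changes its bond order), by one reactant molecule and by the RGD1 data set, computed anew at B3LYP-D3(BJ)/def2-SVP; nothing else is shared by rule. The numbers of the class are counted over 31 of the reactions of this class from the RGD1 data set that we have computed anew, each with a path of our own that joins its two ends. The anchor is a median barrier of the class of 84.1 kcal/mol in electronic energy above the minimum at the reactant end of the path. The upper part of the distribution is marked by a 90th-percentile barrier of the class of 101.0 kcal/mol. The reaction energies of the class have their own midpoint, a median reaction energy of the class of 18.3 kcal/mol in electronic energy. Applied to the present case, the class card's estimate of 84.1 kcal/mol for the barrier in electronic energy above the minimum at the reactant end of the path at ωB97M-V/def2-TZVP//B3LYP-D3(BJ)/def2-SVP in the gas phase, made without this reaction, came out 11.2 kcal/mol too low. How reliable is the card when tested on its own reactions? The count yields a mean absolute error of 12.4 kcal/mol for the card's own estimate of the barrier in electronic energy (the median of the other members), each member left out in turn.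

The same procedure can be asked for the geometry of the saddle point. For the breaking carbon-carbon bond the card holds a median C8-C7 length of 2.07 Å at the transition states of the class and a 10th-percentile C8-C7 length of 1.76 Å. For the breaking nitrogen-carbon bond it holds a 10th-percentile N2-C9 length of 1.50 Å. Where do the three bonds stand in this reaction itself? The optimised saddle point has 1.63 Å for C7-C9 and 1.93 Å for C8-C7 and 1.51 Å for N2-C9 at the transition state. For the forming bond, the class card's estimate of 1.97 Å for C7-C9 at the transition state, made without this reaction, came out 0.34 Å too long. For the breaking carbon-carbon bond, the class card's estimate of 2.12 Å for C8-C7 at the transition state, made without this reaction, came out 0.19 Å too long. For the third bond, the class card's estimate of 1.60 Å for N2-C9 at the transition state, made without this reaction, came out 0.09 Å too long. How far has the change come along in the three bonds? For this question, by bond order is meant the Wiberg bond order in the IAO basis, at B3LYP-D3(BJ)/def2-SVP. On that measure, at the transition state, N2-C9 is less advanced than C7-C9, and C8-C7 is further along than N2-C9 at the transition state. As for the place of the saddle point along the path, the transition state is central.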